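Start with the bonds to be made and broken between the labelled atoms, and read them off the reaction as drawn: `O=[C:7]=[C:3](F)F.FC(F)(F)[C:1]#[CH:6]>>O=[C:7]1[C:3](F)(F)[CH:6]=[C:1]1C(F)(F)F`. As drawn, from left to right, this step is a [2+2] cycloaddition of a ketene with an alkyne to a cyclobutenone.

What are the two molecules? On the left stands the ketene `O=[C:7]=[C:3](F)F`: C7 carries the oxygen through a double bond and is joined to C3 by a second double bond, and C3 carries two fluorine atoms. Beside it you have the alkyne `FC(F)(F)[C:1]#[CH:6]`: C1 and C6 share a triple bond, C1 carries the trifluoromethyl group and C6 carries one hydrogen. All four reacting atoms are carbons, two from each molecule.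

Which bonds are new? C3-C6 forms, joining the ketene carbon with the two fluorine atoms to the alkyne carbon with the hydrogen. C7-C1 forms too, joining the ketene carbon with the oxygen to the alkyne carbon with the trifluoromethyl group. And what is broken? As drawn, no pair of bonded atoms comes apart in this step. C3-C7 drops to a single bond, and C1-C6 drops to a double bond.

What do you get? The product `O=[C:7]1[C:3](F)(F)[CH:6]=[C:1]1C(F)(F)F` has a new four-membered carbon ring, made of C7, C3, C6 and C1. In that ring, C7 bears the oxygen as a carbonyl group, C3 bears the two fluorine atoms, and the double bond runs between C6, with its hydrogen, and C1, with its trifluoromethyl group.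

The geometries come from B3LYP-D3(BJ)/def2-SVP; the barriers, electronic energies in the gas phase, count from the separated molecules. At B3LYP-D3(BJ)/def2-SVP this step's barrier is 7.5 kcal/mol, at ωB97M-V/def2-TZVP 13.0 kcal/mol: a move by +5.5 kcal/mol. For that change the class's median is +6.8 kcal/mol over 65 steps computed alike; eight of ten lie between +5.8 kcal/mol and +8.1 kcal/mol; this step lies under the lower end of that span. The barrier at B3LYP-D3(BJ)/def2-SVP with the class's median added came within 1.3 kcal/mol of the barrier at ωB97M-V/def2-TZVP in eight of ten or more of these steps: allow for as much on a next step of the class. For this step too the sum came within the allowance: 14.3 kcal/mol, 1.3 kcal/mol from its barrier at ωB97M-V/def2-TZVP; that allowance is the span's longer side: a step can lie beyond the nearer end of the span and within the allowance; with nothing added the two barriers lie 5.5 kcal/mol apart; this step is one of the 65 steps counted.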